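What sits on the reacting atoms in `CC(C)/[CH:8]=[S+:7]/[O-:6].c1cc([CH:9]=[CH2:4])co1>>CC(C)[C@H:8]1[S:7][O:6][CH2:4][C@@H:9]1c1ccoc1`? C8 carries an isopropyl group and one hydrogen, and it is double-bonded to the positively charged S7, which bears the negatively charged O6. On the other partner, C9 carries the furan ring and one hydrogen, while C4 is the terminal methylene end of the vinyl group. The step drawn here, read from left to right, is a 1,3-dipolar cycloaddition of a sulfine (a thiocarbonyl oxide) to an alkene. C8-C9 forms and O6-C4 forms, closing a five-membered ring that holds S7. C8-S7 drops to a single bond and C9-C4 drops to a single bond. The path in question is exo.

What could anyone claim from these drawings alone? The forecaster reasoned that the sulfine would be a rather stable dipole with poor overlap at the heavy sulfur. The barrier should then sit above that of the most reactive dipoles. The furan ring should make the alkene a better partner. The forecaster argued that two pi bonds would become two sigma bonds and that the charge separation of the dipole would be relieved. It expected a clearly downhill step. It reasoned that lost conjugation with the furan ring and the weak sulfur-oxygen single bond would temper the gain.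

Before any number is trusted, what exactly does it count? Energies are given in electronic energy at ωB97M-V/def2-TZVP//B3LYP-D3(BJ)/def2-SVP in the gas phase, unless something else is named, and a barrier is counted from the separated molecules. On that convention, the calculation finds a 20.6 kcal/mol barrier in electronic energy above the separated molecules at ωB97M-V/def2-TZVP//B3LYP-D3(BJ)/def2-SVP in the gas phase. On the height of this climb, the blind forecast of 17.0 kcal/mol for the barrier in electronic energy above the separated molecules at ωB97M-V/def2-TZVP//B3LYP-D3(BJ)/def2-SVP in the gas phase was 3.6 kcal/mol too low.

Is bare electronic energy the right quantity, though? Zero-point energy comes in next, with a 22.0 kcal/mol barrier in electronic energy with zero-point energy above the separated molecules at ωB97M-V/def2-TZVP//B3LYP-D3(BJ)/def2-SVP in the gas phase. Enthalpy brings a 21.4 kcal/mol barrier in enthalpy above the separated molecules at ωB97M-V/def2-TZVP//B3LYP-D3(BJ)/def2-SVP in the gas phase. Free energy answers with a 35.2 kcal/mol barrier in free energy (harmonic, 1 atm) above the separated molecules at ωB97M-V/def2-TZVP//B3LYP-D3(BJ)/def2-SVP in the gas phase. Treating the low modes separately yields a 36.1 kcal/mol barrier in free energy (low modes after Grimme, 1 atm) above the separated molecules at ωB97M-V/def2-TZVP//B3LYP-D3(BJ)/def2-SVP in the gas phase.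

One choice remains open. For a dissolved species, the standard state of a free energy is the fixed concentration at which that species is taken to stand. On that footing the climb becomes a 33.3 kcal/mol barrier in free energy (harmonic, 1 M) above the separated molecules at ωB97M-V/def2-TZVP//B3LYP-D3(BJ)/def2-SVP in the gas phase. The low-mode treatment then gives a 34.2 kcal/mol barrier in free energy (low modes after Grimme, 1 M) above the separated molecules at ωB97M-V/def2-TZVP//B3LYP-D3(BJ)/def2-SVP in the gas phase.

And must the count begin at the separated molecules? The two partners can also meet in a complex, a minimum of its own. From there the calculation reports a 26.0 kcal/mol barrier in electronic energy above the complex of the two partners at ωB97M-V/def2-TZVP//B3LYP-D3(BJ)/def2-SVP in the gas phase. The same zero yields a 29.2 kcal/mol barrier in free energy (harmonic, 1 atm) above the complex of the two partners at ωB97M-V/def2-TZVP//B3LYP-D3(BJ)/def2-SVP in the gas phase. How far apart do the two zeros lie at the geometry method? Counted from the complex of the two partners the barrier in electronic energy at B3LYP-D3(BJ)/def2-SVP in the gas phase is 9.3 kcal/mol higher than counted from the separated molecules. Keep basis-set superposition in mind: with a double-zeta basis, partners that sit close use each other's basis functions, so the complex and the saddle point both come out a few kcal/mol too low relative to the separated molecules.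

Where does the step lead? The path closes with a reaction energy of -27.8 kcal/mol in electronic energy between the minima at the two ends of the path at ωB97M-V/def2-TZVP//B3LYP-D3(BJ)/def2-SVP in the gas phase. The geometry method reports a reaction energy of -32.2 kcal/mol in electronic energy between the minima at the two ends of the path at B3LYP-D3(BJ)/def2-SVP in the gas phase. The two sides show a reaction energy of -33.2 kcal/mol in electronic energy between the separate, relaxed molecules of the two sides at ωB97M-V/def2-TZVP//B3LYP-D3(BJ)/def2-SVP in the gas phase. The blind forecast of -28.0 kcal/mol for the reaction energy in electronic energy between the separate, relaxed molecules of the two sides at ωB97M-V/def2-TZVP//B3LYP-D3(BJ)/def2-SVP in the gas phase was 5.2 kcal/mol too high.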